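`COc1ccc(-c2cc3[c:8]([C:3](=[O:6])[O-:9])[n:10][o:2][c:1]3cc2F)cc1`

Here is how I read this one off the drawing. The carboxylate group sits on C8, and C8 is the ring carbon double-bonded to N10. C3 is the carboxylate carbon, carrying O6 and O9, with the negative charge drawn on O9. N10 is bonded to O2, and O2 is bonded to C1, a carbon of the benzene ring. The five-membered ring holds C8, N10, O2, C1 and the ring-fusion carbon next to C8. Further round the benzene ring sit a fluorine and a methoxyphenyl group, and neither of them stands on a reacting atom.

The reaction as drawn is `COc1ccc(-c2cc3[c:8]([C:3](=[O:6])[O-:9])[n:10][o:2][c:1]3cc2F)cc1>>COc1ccc(-c2cc([C:8]#[N:10])[c:1]([O-:2])cc2F)cc1.[C:3](=[O:6])=[O:9]`. As drawn, from left to right, this step is a Kemp decarboxylation, in which a 1,2-benzisoxazole-3-carboxylate loses carbon dioxide as the N-O bond breaks, drawn as one step.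

Comparing the two sides, two bonds break, C3-C8 and N10-O2. On the right of the arrow stand two species: a phenoxide bearing the cyano group, and carbon dioxide. C3 leaves with O6 and O9 as the carbon dioxide. C8 and N10 end up as the cyano group on the benzene ring, on the carbon next to C1, and C1 now carries O2 as the negative oxygen. The negative charge, drawn on O9 on the left, is drawn on O2 on the right. That much the drawing gives, and the rest is for the calculation to settle.

Two conventions come before any numbers. Unless the sentence names something else, read every energy as electronic energy at B3LYP-D3(BJ)/ma-def2-SVP (with p functions on hydrogen) in a conductor-like polarizable continuum model of acetonitrile and every barrier as measured from the minimum at the reactant end of the path; the geometries were optimised in that medium too. By bond order is meant the Wiberg bond order in the IAO basis, by charge the IAO charge. The path has a single stage.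

Watch C3-C8 and N10-O2 as the path runs on. 50% of the way along the stretch of the path in which the bonds change, the electronic energy at B3LYP-D3(BJ)/ma-def2-SVP (with p functions on hydrogen) in a conductor-like polarizable continuum model of acetonitrile lies 18.9 kcal/mol above the minimum at the reactant end of the path; C3-C8 measures 1.75 Å (bond order 0.57), N10-O2 measures 2.07 Å (0.42).

Where does the transition state lie? The transition state comes at 54% of the stretch of the path in which the bonds change. Judged by how far the bond changes have come at the transition state, 55% on average (under 40% early, over 60% late), the transition state is central; the per cent of the stretch says where it lies on the way, which is another measure.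

Which of the two bonds has come further at that point? At the transition state, N10-O2 is further along than C3-C8.

And what does the climb to that point cost? The calculation gives a barrier that comes to 19.1 kcal/mol above the minimum at the reactant end of the path, in electronic energy at B3LYP-D3(BJ)/ma-def2-SVP (with p functions on hydrogen) in a conductor-like polarizable continuum model of acetonitrile. Beside it stands a barrier that comes to 26.7 kcal/mol above the minimum at the reactant end of the path, in electronic energy at ωB97M-V/def2-TZVP//B3LYP-D3(BJ)/ma-def2-SVP (with p functions on hydrogen) in a conductor-like polarizable continuum model of acetonitrile.

Do C3-C8 and N10-O2 change together, or one after the other? Along the path N10-O2 changes before C3-C8. Bond by bond, N10-O2 is half changed at 42% of the stretch of the path in which the bonds change, and C3-C8 is half changed at 58% of that stretch.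

Look once more at C3-C8 and N10-O2, the two bonds that the step breaks. 98% of the way along the stretch of the path in which the bonds change, the electronic energy at B3LYP-D3(BJ)/ma-def2-SVP (with p functions on hydrogen) in a conductor-like polarizable continuum model of acetonitrile lies 2.8 kcal/mol above the minimum at the reactant end of the path; C3-C8 measures 2.27 Å (bond order 0.08), N10-O2 measures 2.50 Å (0.04).

At 98% of that stretch the path is not yet at its end: the energy there lies 28.6 kcal/mol above the minimum at the product end of the path. The calculation puts the step at a -25.8 kcal/mol reaction energy between the minima at the two ends of the path, in electronic energy at B3LYP-D3(BJ)/ma-def2-SVP (with p functions on hydrogen) in a conductor-like polarizable continuum model of acetonitrile.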